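All the forecaster had in hand was the drawing of `C=[C:3]1[NH:7][C:9](=O)[C@@H:2]1C`, the two fragments it falls into, `C=[C:3]=[CH:2]C` and `O=[C:9]=[NH:7]`, and the list of bonds that change. No energy, no distance and no picture of the saddle point was available to it.

The drawing itself is quickly read. The ring has four members: C2, C3, N7 and C9. C3 carries a methylene group outside the ring, C9 carries the carbonyl oxygen, C2 carries a methyl group and N7 a hydrogen. For the ring to fall apart, C2-C9 breaks and N7-C3 breaks. No new bond is made. In the products C3 is the middle carbon of one cumulated chain and C9 the middle carbon of the other.

The forecaster reasoned that the electrons set free by the opening ring would have somewhere to go. It thought that giving up two sigma bonds in one step for two pi bonds would still be costly, so it expected a high barrier. On the lengths, the forecaster argued that stretching C2-C9 would put negative character on C2 next to the methylene-bearing carbon. It pictured positive character on C9 that the lone pair of N7 should support. To the forecaster this was the easier distortion, so C2-C9 should be the more stretched of the two bonds at the saddle point. N7-C3 was expected to be only partly lengthened there. Weighing the energy cost against the large change in shape, the forecaster guessed a central transition state.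

Now to what the calculation gives, starting with geometry. The reacting atoms form a ring of four atoms at the saddle point, and the path runs in one stage. The ring carbon-carbon bond begins as C2-C9 measuring 1.55 Å at the reactant end of the path, and the optimised saddle point has C2-C9 measuring 1.83 Å at the transition state. For this distance, the forecast of 2.15 Å for C2-C9 is 0.32 Å longer than the calculated value. The ring bond to nitrogen is the other one to look at. It begins as N7-C3 measuring 1.41 Å at the reactant end of the path, and at the top of the path the calculation finds N7-C3 measuring 2.27 Å at the transition state. The forecast of 1.90 Å for N7-C3 is 0.37 Å shorter than the calculated value.

Lengths tell only part of how far a bond has gone, and bond orders are the other handle; by bond order is meant the Wiberg bond order in the IAO basis, by charge the IAO charge, at B3LYP-D3(BJ)/def2-SVP. In these terms C2-C9 has covered 46% of the way to its product bond order at the transition state, while N7-C3 has covered 83% of the way to its product bond order. The other two bonds of the ring appear as C2-C3 with a bond order of 1.36 and N7-C9 with a bond order of 1.59. The nitrogen is the atom whose charge is worth a look: the computed values are a charge of -0.32 e on N7 at the reactant end of the path and a charge of -0.59 e on N7 at the transition state. Over both bonds, on average the two breaking bonds stand at 64% of their change in bond order. As to where the saddle point lies along the path, the blind forecast that the transition state would be central does not hold: the saddle point is late.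

That leaves the energies, and a word on bookkeeping is needed: unless something else is named, an energy here is an electronic energy at ωB97M-V/def2-TZVP on geometries from B3LYP-D3(BJ)/def2-SVP in the gas phase, and a barrier is counted from the minimum at the reactant end of the path. The two fragments come out with a 22.6 kcal/mol reaction energy in electronic energy between the minima at the two ends of the path at ωB97M-V/def2-TZVP//B3LYP-D3(BJ)/def2-SVP in the gas phase. For the climb out of the lactam, the geometry method itself gives a barrier of 64.6 kcal/mol in electronic energy above the minimum at the reactant end of the path at B3LYP-D3(BJ)/def2-SVP in the gas phase. A second functional on the same structures yields a barrier of 65.6 kcal/mol in electronic energy above the minimum at the reactant end of the path at M06-2X/def2-TZVP//B3LYP-D3(BJ)/def2-SVP in the gas phase. The reference method returns a barrier of 65.5 kcal/mol in electronic energy above the minimum at the reactant end of the path at ωB97M-V/def2-TZVP//B3LYP-D3(BJ)/def2-SVP in the gas phase. Against that figure, the blind forecast of 45.0 kcal/mol for the barrier in electronic energy above the minimum at the reactant end of the path at ωB97M-V/def2-TZVP//B3LYP-D3(BJ)/def2-SVP in the gas phase lies 20.5 kcal/mol under the calculated value.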